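`C[Si](C)(C)CC[CH2:5][c:6]1[n:7][o:3][c:4](=O)[o:1]1`

One bond has to be made and three have to be broken: C5-N7 forms, and C5-C6, N7-O3 and C4-O1 break. In the same step, C6-O1 rises to a double bond and O3-C4 rises to a double bond. The whole change, with its atoms labelled, is `C[Si](C)(C)CC[CH2:5][c:6]1[n:7][o:3][c:4](=O)[o:1]1>>C[Si](C)(C)CC[CH2:5][N:7]=[C:6]=[O:1].O=[C:4]=[O:3]`.

The starting material is `C[Si](C)(C)CCCc1noc(=O)o1`, labelled `C[Si](C)(C)CC[CH2:5][c:6]1[n:7][o:3][c:4](=O)[o:1]1`. Its core is a five-membered ring made of two carbons, two oxygens and one nitrogen. In that ring, C6 has N7 and O1 as its neighbours, and C4 has O3 and O1 as its neighbours. C4 also carries a carbonyl oxygen outside the ring, an atom with no label of its own. The one side chain stands on C6 and is attached through C5. C5 is a methylene carbon, the ring end of a chain of three methylene groups. At the other end of that chain sits a silicon atom with three methyl groups on it, a trimethylsilyl group. N7 carries no group of its own in the starting material. None of the drawn species has a formal charge.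

The ring opens in two places, so it comes apart into a piece of three atoms and a piece of two. The chain and its trimethylsilyl group appear unchanged in the product, now attached to nitrogen. That product is `C[Si](C)(C)CCCN=C=O`, labelled `C[Si](C)(C)CC[CH2:5][N:7]=[C:6]=[O:1]`, an isocyanate: N7 carries the chain through C5, C6 is the middle carbon of the group, and O1 is its end oxygen. The second product is carbon dioxide, `O=C=O`, labelled `O=[C:4]=[O:3]`: C4 is its carbon, O3 is one of its oxygens, and the former carbonyl oxygen of the ring is the other.

32 reactions that we have computed ourselves make up a card of this reaction's class: each, as drawn, a loss of carbon dioxide from a dioxazolone to an isocyanate (the Lossen type), each with a path that joins its two ends; all of them start from a 1,4,2-dioxazol-5-one whose group at position 3 is bound through a saturated carbon or is a 2-bromophenyl, 2-furyl, oxazol-2-yl or pyridin-3-yl group, and have 7 to 13 non-hydrogen atoms in all; of this reaction the same holds, and the card was counted without it. Energies are electronic energies at ωB97M-V/def2-TZVP//B3LYP-D3(BJ)/def2-SVP in the gas phase; a barrier counts from the minimum at the reactant end of the path. From 41.5 kcal/mol to 43.8 kcal/mol run the middle eight tenths of the card's barriers; their median, 42.3 kcal/mol, is what the card estimates for this reaction. The card's test on itself: each member is left out in turn and given the median of the others; the mean absolute error is 1.2 kcal/mol, and 88% of the estimates lie within two kcal/mol. Computed for this reaction itself, the barrier is 42.0 kcal/mol. That lies inside the span of the card's middle eight tenths. At 0.3 kcal/mol too high, the estimate's miss is smaller than the card's mean error of 1.2 kcal/mol. At the saddle point, for C5-N7 eight of ten of the card's reactions have 2.16 Å to 2.29 Å; their median, the estimate, is 2.21 Å, and the calculation gives 2.21 Å, 0.00 Å from it; for C5-C6 eight of ten of the card's reactions have 1.53 Å to 1.62 Å; their median, the estimate, is 1.57 Å, and the calculation gives 1.57 Å, 0.00 Å from it; for N7-O3 eight of ten of the card's reactions have 1.92 Å to 1.96 Å; their median, the estimate, is 1.93 Å, and the calculation gives 1.94 Å, 0.01 Å from it; for C4-O1 eight of ten of the card's reactions have 2.15 Å to 2.25 Å; their median, the estimate, is 2.19 Å, and the calculation gives 2.17 Å, 0.02 Å from it. Judged by how far the bond changes have come, the transition state is central.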